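`C[OH:9].[H]/N=[C:4](/C)[CH:8](N)O`

You have four bonds to make or break here, C8-H9, C4-O9, O9-H9 and C8-C4, in this reaction: `C[OH:9].[H]/N=[C:4](/C)[CH:8](N)O>>N[CH2:8]O.[H]/N=[C:4](/C)[O:9]C`. A carbon-hydrogen bond forms, a carbon-oxygen bond forms, a carbon-carbon bond breaks and a hydrogen-oxygen bond breaks: this step and the other members of its class, steps that start from two molecules, taken from a public data set and computed anew, share this pattern of bonds. For the class it counts which bonds change and which of them share an atom, nothing else in the molecules; no member has more than 10 non-hydrogen atoms.

What are the two starting molecules? One is methanol: O9 carries a methyl group and H9. The other has two neighbouring carbons, C4 and C8. C4 is an imine carbon: it has a double bond to a nitrogen that bears one hydrogen, and it carries a methyl group and C8. C8 carries an amino group, a hydroxyl group and one hydrogen. Which bonds form, then? C8-H9 forms, and C4-O9 forms. Which break? O9-H9 breaks, and C8-C4 breaks. What do you see at the saddle point? There the reacting atoms C8, H9, O9 and C4 form a ring of four atoms. And what is new in the products? You now have two separate molecules: in aminomethanol, C8 bears the former H9 as its second hydrogen, and in methyl acetimidate, C4 bears O9, which carries its methyl group.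

Gas phase, electronic energies, barriers from the separated molecules; the geometries come from B3LYP-D3(BJ)/def2-SVP. At B3LYP/def2-SVP this step's barrier is 76.3 kcal/mol, at B3LYP-D3(BJ)/def2-SVP 71.5 kcal/mol: a move by -4.8 kcal/mol. The 69 steps of its class computed alike show -4.2 kcal/mol in the median for that change, eight of ten between -5.2 kcal/mol and -3.4 kcal/mol: this step lies inside that span. An estimate for a next step of the class computed alike: its barrier at B3LYP/def2-SVP and the class's median on top, 1.0 kcal/mol either way, for the barrier at B3LYP-D3(BJ)/def2-SVP; eight of ten or more of the counted steps bear that out. If nothing is added, this step's barrier at B3LYP/def2-SVP is 4.8 kcal/mol off the one at B3LYP-D3(BJ)/def2-SVP; the class's median added gives a sum of 72.1 kcal/mol, 0.6 kcal/mol away: within the allowance. This step belongs to the 69 steps counted.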